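`N[c:6]1o[nH:4][c:2](=[O:1])[cH:8]1`

Two bonds carry this step: N4-C6 forms and N4-C2 breaks. The starting material is `N[c:6]1o[nH:4][c:2](=[O:1])[cH:8]1`, a five-membered ring in which N4 sits between the ring oxygen and the carbonyl carbon C2, with C8 joining C2 to the amino-bearing carbon C6. In the product, `N[C:6]1([CH:8]=[C:2]=[O:1])O[NH:4]1`, N4 has let go of C2 and is attached to C6, so a three-membered ring of C6, N4 and the oxygen is drawn where the five-membered ring used to be. The rest of the old ring hangs off C6 as a side chain. C6-C8 drops to a single bond, and C2-C8 rises to a double bond, which leaves C2 doubly bonded on both sides, to C8 and to O1.

At the saddle point four of the five labelled atoms form a ring, and C2-O1, which lies outside that ring and is drawn double in both structures, changes only in its computed bond order. The saddle point and the minima on either side of it were optimised at B3LYP-D3(BJ)/def2-SVP; every other level below is a single point on those geometries.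

What does it cost to move N4 from C2 to C6? How does the product compare in energy with the starting ring? And how does the answer depend on the level that is asked?

For the bookkeeping, energies are given in electronic energy at B3LYP-D3(BJ)/def2-SVP in the gas phase, unless something else is named, and a barrier is counted from the minimum at the reactant end of the path. For the climb to the saddle point the geometry's own level returns a 68.4 kcal/mol barrier in electronic energy above the minimum at the reactant end of the path at B3LYP-D3(BJ)/def2-SVP in the gas phase. The product end of the path comes with a reaction energy of 47.9 kcal/mol in electronic energy between the minima at the two ends of the path at B3LYP-D3(BJ)/def2-SVP in the gas phase.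

Next is the same level with its dispersion term left off. This single point has a 68.4 kcal/mol barrier in electronic energy above the minimum at the reactant end of the path at B3LYP/def2-SVP//B3LYP-D3(BJ)/def2-SVP in the gas phase. As for the shift, going from B3LYP-D3(BJ)/def2-SVP to B3LYP/def2-SVP//B3LYP-D3(BJ)/def2-SVP, in electronic energy in the gas phase, moves the barrier, counted from the minimum at the reactant end of the path, by 0.0 kcal/mol, which counts as about the same. Between the two ends it finds a reaction energy of 47.6 kcal/mol in electronic energy between the minima at the two ends of the path at B3LYP/def2-SVP//B3LYP-D3(BJ)/def2-SVP in the gas phase.

Then come the two levels with the triple-zeta basis set. The first of them yields a 68.3 kcal/mol barrier in electronic energy above the minimum at the reactant end of the path at M06-2X/def2-TZVP//B3LYP-D3(BJ)/def2-SVP in the gas phase. Set against the starting level, going from B3LYP-D3(BJ)/def2-SVP to M06-2X/def2-TZVP//B3LYP-D3(BJ)/def2-SVP, in electronic energy in the gas phase, moves the barrier, counted from the minimum at the reactant end of the path, by 0.1 kcal/mol, which counts as about the same. For the product this level has a reaction energy of 42.3 kcal/mol in electronic energy between the minima at the two ends of the path at M06-2X/def2-TZVP//B3LYP-D3(BJ)/def2-SVP in the gas phase.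

The other one assigns the step a reaction energy of 42.8 kcal/mol in electronic energy between the minima at the two ends of the path at ωB97M-V/def2-TZVP//B3LYP-D3(BJ)/def2-SVP in the gas phase. Its single point on the saddle point comes out as a 66.8 kcal/mol barrier in electronic energy above the minimum at the reactant end of the path at ωB97M-V/def2-TZVP//B3LYP-D3(BJ)/def2-SVP in the gas phase. For this last comparison, going from B3LYP-D3(BJ)/def2-SVP to ωB97M-V/def2-TZVP//B3LYP-D3(BJ)/def2-SVP, in electronic energy in the gas phase, lowers the barrier, counted from the minimum at the reactant end of the path, by 1.6 kcal/mol.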